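`C=C[C:8]#[N+:2][O-:9].FC(F)(F)/[N:1]=[CH:6]/c1ccccc1>>C=C[C:8]1=[N:2][O:9][C@H:6](c2ccccc2)[N:1]1C(F)(F)F`

`FC(F)(F)[C:8]#[N+:2][O-:9].FC(F)(F)/[N:1]=[CH:6]/c1ccccc1>>FC(F)(F)[C:8]1=[N:2][O:9][C@H:6](c2ccccc2)[N:1]1C(F)(F)F`

Each of the two reactions drawn here, read from left to right, is a 1,3-dipolar cycloaddition of a nitrile oxide to an imine.

The single change between the two drawings is the group on C8: vinyl in the vinyl member, trifluoromethyl in the trifluoromethyl member. C8 is a reacting atom and gains a bond, so the changed group sits directly on an atom that gains a bond. Watch the labels here: the imine carries a trifluoromethyl group of its own on N1, and that one is the same in both members.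

In each member, one partner is a nitrile oxide: C8 triple-bonded to N2, formal plus charge on N2, formal minus charge on O9, which is bonded to N2. The other partner is an imine, identical in both members: N1 double-bonded to C6, with C6 bearing a phenyl ring and a hydrogen.

The bond changes are the same for both members. Two bonds form, C8-N1 and O9-C6, and none is drawn as breaking. C8-N2 goes from triple to double, and N1-C6 drops to a single bond.

Each product is a neutral five-membered ring, running C8, N2, O9, C6, N1 and back to C8. C6 is a drawn stereocentre with the phenyl ring and hydrogen on it, N1 keeps its trifluoromethyl group, and C8 holds the changed group outside the ring, vinyl in one product and trifluoromethyl in the other.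

Two barriers that lie 1.0 kcal/mol or less apart count as too close to call; the two barriers have the same kind of zero: the separated molecules; one set of geometries, from the gas phase, serves both media; the numbers compared are electronic energies at B3LYP-D3(BJ)/def2-SVP.

The barriers in the gas phase are 7.2 kcal/mol for the vinyl member and 6.3 kcal/mol for the trifluoromethyl member, a gap of 0.9 kcal/mol: too close to call.

For the vinyl member the barrier in a conductor-like polarizable continuum model of toluene is 8.6 kcal/mol, for the trifluoromethyl member it is 7.3 kcal/mol; between the two lies a gap of 1.3 kcal/mol, the trifluoromethyl member being the lower.

From the gas phase to the conductor-like model of toluene the vinyl member's barrier moves by +1.4 kcal/mol and the trifluoromethyl member's by +1.0 kcal/mol; the trifluoromethyl member's barrier less the vinyl member's makes a gap of -0.9 kcal/mol before the change and of -1.3 kcal/mol after, a move of 0.4 kcal/mol.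

Taking the counted pairs of the class together, 69 pairs of 60 reactions, 1.3 kcal/mol is the median size of a barrier's move and 0.2 kcal/mol that of a gap's; eight of ten gaps move by 0.9 kcal/mol or less; the order that is called in the gas phase, in 58 pairs, stands in the conductor-like model of toluene in 54, is turned round in none and is too close to call in 4; the count takes in this pair too.

For a further pair of this class, the gap in the gas phase carries over to the conductor-like model of toluene as it is, within 0.9 kcal/mol in eight cases of ten; against a gap's 0.2 kcal/mol, a barrier's own median move is 1.3 kcal/mol: twice as much or more; the 0.9 kcal/mol comes from the spread of the gaps' moves and says nothing of the error of the continuum model.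

The gap of this pair moves by 0.4 kcal/mol, which lies within the 0.9 kcal/mol that covers eight cases of ten; and an order that cannot be called in the gas phase is called in the conductor-like model of toluene: the lower barrier is the trifluoromethyl member's.

How often such an estimate holds was counted on some computed cases of the class; for further cases it may hold less often.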